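Exam question: for the step `CC(=O)[C:1]#[N+:6][N-:4]C.CC[C:7]#[C:8]C>>CC[c:7]1[c:1](C(C)=O)[n:6][n:4](C)[c:8]1C`, how high is the barrier at each of three levels of theory, and what does each change of level do to that number?

Two bonds have to be made, C1-C7 and N4-C8, and as drawn no bond has to be broken. C1 carries the acetyl group and is triple-bonded to N6, which bears the positive charge. N4 bears the negative charge and a methyl group. In the alkyne, C7 carries the ethyl group, C8 carries a methyl group, and the two carbons are joined by a triple bond. Each new bond links an end of one molecule to an end of the other, so a five-membered ring closes through C1, N6, N4, C8 and C7. C1-N6 and C7-C8, drawn triple in the reactants, stand as ring bonds in the product.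

As drawn, from left to right, this step is a 1,3-dipolar cycloaddition of a nitrile imine to an alkyne.

The saddle point and the minima on both sides were optimised at B3LYP-D3(BJ)/def2-SVP. M06-2X/6-311+G(d,p) and PBE0-D3(BJ)/def2-TZVP enter as single points on those geometries. Two questions are open. What does going to each of these levels do to the barrier? What height does the barrier have at each level?

Unless something else is named, an energy here is an electronic energy at B3LYP-D3(BJ)/def2-SVP in the gas phase and a barrier is counted from the separated molecules.

Start with the shifts. Going from B3LYP-D3(BJ)/def2-SVP to M06-2X/6-311+G(d,p)//B3LYP-D3(BJ)/def2-SVP, in electronic energy in the gas phase, raises the barrier, counted from the separated molecules, by 4.6 kcal/mol. For the remaining level, going from B3LYP-D3(BJ)/def2-SVP to PBE0-D3(BJ)/def2-TZVP//B3LYP-D3(BJ)/def2-SVP, in electronic energy in the gas phase, raises the barrier, counted from the separated molecules, by 3.0 kcal/mol.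

The heights themselves come next, in the same order of levels. With the saddle point and the minima on both sides kept as optimised at B3LYP-D3(BJ)/def2-SVP, the barrier in electronic energy above the separated molecules in the gas phase comes to 5.2 kcal/mol at B3LYP-D3(BJ)/def2-SVP, 9.8 kcal/mol at M06-2X/6-311+G(d,p) and 8.2 kcal/mol at PBE0-D3(BJ)/def2-TZVP.

The whole step, from the separate reactants to the finished ring, has an energy of its own at each level. The calculation arrives at a reaction energy that comes to -112.5 kcal/mol between the separate, relaxed molecules of the two sides, in electronic energy at B3LYP-D3(BJ)/def2-SVP in the gas phase. Next in the same order stands a reaction energy that comes to -112.4 kcal/mol between the separate, relaxed molecules of the two sides, in electronic energy at M06-2X/6-311+G(d,p)//B3LYP-D3(BJ)/def2-SVP in the gas phase. The third entry is a reaction energy that comes to -114.3 kcal/mol between the separate, relaxed molecules of the two sides, in electronic energy at PBE0-D3(BJ)/def2-TZVP//B3LYP-D3(BJ)/def2-SVP in the gas phase.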